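The forecaster in this case saw the two structures, the bonds that change, the level, the medium and the question put to it, and it saw no number from the calculation. What a barrier, a length or a charge came to lay outside its view.

The step as drawn is `N#Cc1ccc([N:6]=[N+:5]=[N-:9])cc1.O=C[CH:1]=[CH2:7]>>N#Cc1ccc([N:6]2[N:5]=[N:9][C@@H:1](C=O)[CH2:7]2)cc1`. The step drawn here, read from left to right, is a 1,3-dipolar cycloaddition of an azide to an alkene. Partner A is `N#Cc1ccc([N:6]=[N+:5]=[N-:9])cc1`, which bears N5, N6 and N9, and partner B is `[CH2:7]=[CH:1]C=O`, which bears C1 and C7.

In partner A a chain of three nitrogens runs from N6, which carries the benzene ring with its cyano group, through N5 to N9 at the open end. The drawing gives N5 a positive and N9 a negative formal charge. In partner B the double bond C7-C1 joins a terminal methylene, C7, to C1, which bears the aldehyde group. Two bonds form, N6-C7 and N9-C1, and they close a ring of five atoms made up of N6, N5, N9, C1 and C7. In the product, C7-C1 drops to a single bond, N6-N5 drops to a single bond, and no formal charge remains.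

From these structures the forecaster reasoned that the occupied orbital of the azide would feed the empty orbital of the alkene. It reasoned that this empty orbital would have its largest coefficient on C7. The forecaster expected N6-C7 to be the more advanced bond, and it expected N9-C1 to be the longer of the two. The forecaster guessed a definite length for each forming bond. The forecaster thought that the cyano group would weaken the azide as a donor. It guessed a single figure for the barrier above the complex. The forecaster pictured forming bonds that would still be long at the saddle point, and it concluded that the transition state would lie early.

Now to the calculation. In it, the path runs in one stage, and the saddle point has a single imaginary frequency of 356i cm-1. The five reacting atoms form the ring at the transition state, and the carbonyl group on C1 is s-cis, with its oxygen on the same side of its bond to C1 as the double bond C7-C1.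

The optimised saddle point has an N6-C7 distance of 2.06 Å at the transition state. The forecast of 2.15 Å for N6-C7 turned out 0.09 Å too long, which counts as a hit. On the side of C1, the computed geometry has an N9-C1 distance of 2.25 Å. The forecast of 2.35 Å for N9-C1 turned out 0.10 Å too long, which counts as a hit. The finished ring holds an N6-C7 distance of 1.46 Å at the product end of the path and an N9-C1 distance of 1.49 Å.

For the bonding, charges are IAO charges and bond orders are Wiberg bond orders in the IAO basis, at B3LYP-D3(BJ)/def2-SVP. How far have the bonds come at the saddle point? The two new bonds stand at N6-C7 with a bond order of 0.38 at the transition state and N9-C1 with a bond order of 0.30. The bonds of the old framework carry N6-N5 with a bond order of 1.38, C7-C1 with a bond order of 1.49 and N5-N9 with a bond order of 2.14. N6-C7 has made 39% of its change in bond order, and N9-C1 has made 31% of its change in bond order. On average the two forming bonds stand at 35% of their change in bond order, with a synchronicity of 0.89 at the transition state. As to the look of the transition state, the blind forecast that the transition state would be early holds: this is an early transition state.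

The charges at the reacting ends come next. N6 carries -0.25 e on N6 at the reactant end of the path and -0.14 e on N6 at the transition state. C1 carries -0.19 e on C1 at the reactant end of the path and -0.22 e on C1 at the transition state. Taken as whole molecules, the partners have a net charge of 0.00 e on partner A at the transition state and a net charge of 0.00 e on partner B at the transition state.

The remaining questions concern energy. Unless the sentence names something else, read every energy as electronic energy at ωB97M-V/def2-TZVP on geometries from B3LYP-D3(BJ)/def2-SVP in the gas phase and every barrier as measured from the complex of the two partners. What does it cost to bring the partners into their saddle-point shapes? The electronic distortion energy of partner B at B3LYP-D3(BJ)/def2-SVP in the gas phase, 6.8 kcal/mol, is smaller than that of partner A, 18.8 kcal/mol. Against this stands an electronic interaction energy of -14.8 kcal/mol between the two distorted partners at the transition state at B3LYP-D3(BJ)/def2-SVP in the gas phase. The drawn step as a whole carries a reaction energy that comes to -25.2 kcal/mol in electronic energy between the minima at the two ends of the path at ωB97M-V/def2-TZVP//B3LYP-D3(BJ)/def2-SVP in the gas phase.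

The medium comes in next. Going from the gas phase to the SMD (solvation model based on density) continuum model of acetonitrile at B3LYP-D3(BJ)/def2-SVP, in electronic energy, moves the barrier, counted from the separated molecules, by 0.6 kcal/mol: the two values count as about the same. For the other solvent, going from the gas phase to the SMD (solvation model based on density) continuum model of toluene at B3LYP-D3(BJ)/def2-SVP, in electronic energy, moves the barrier, counted from the separated molecules, by 0.9 kcal/mol: the two values count as about the same.

That leaves the height of the barrier itself. The barrier in electronic energy above the complex of the two partners in the gas phase, always with the saddle point and the minima on both sides as optimised at B3LYP-D3(BJ)/def2-SVP, comes to 16.8 kcal/mol at B3LYP-D3(BJ)/def2-SVP, 16.6 kcal/mol at B3LYP/6-31G(d), 20.5 kcal/mol at ωB97X-D/6-311+G(d,p), 20.1 kcal/mol at ωB97X-D/def2-SVP and 20.5 kcal/mol at ωB97M-V/def2-TZVP. The blind forecast of 17.0 kcal/mol for the barrier in electronic energy above the complex of the two partners at ωB97M-V/def2-TZVP//B3LYP-D3(BJ)/def2-SVP in the gas phase turned out 3.5 kcal/mol too low.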